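The reactant `NC1OCC1O` is a four-membered cyclic ether. With labels it is written `N[CH:4]1[O:2][CH2:7][CH:1]1O`. The ring runs from C4 to O2, on to the methylene carbon C7, then to C1 and back to C4. C4 carries an amino group and is bonded to the ring oxygen. C1 carries a hydroxyl group and is bonded to the methylene carbon. The products are `N/[CH:4]=[CH:1]\O`, which keeps C4 and C1 with their two substituents, and `[CH2:7]=[O:2]`, which takes O2 and C7 away. Two ring bonds are given up: C4-O2 breaks and C1-C7 breaks. The two ring bonds that remain change in kind: C4-C1 rises to a double bond, and C7-O2 rises to a double bond. The reacting atoms are the four ring atoms themselves.

A forecaster who saw only these structures reasoned from the substituents. It reasoned that an even cleavage of the two ring bonds would be disfavoured, so the two breaks should come apart in time. The forecaster argued that the nitrogen lone pair on the amino group could support positive character growing on C4 while O2 takes up negative character, so that C4-O2 should give way before C1-C7. The hydroxyl group on C1 was thought to help only afterwards. The forecaster judged that the amino group should bring the cost of ring cleavage down, while an open form with separated charges would still be costly without a surrounding medium. It expected the saddle point to lie midway, which it called central. The forecaster pictured an open region with separated charges between the two breaks, so it expected a path in two stages through a single saddle point.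

To follow the path, two conventions are needed. For the energies, the level is B3LYP-D3(BJ)/def2-SVP in the gas phase and the energies are given in electronic energy, unless something else is named; a barrier is counted from the minimum at the reactant end of the path. For the bonds, bond orders are Wiberg bond orders in the IAO basis.

The place to look is the top of the energy profile, with attention to the lengths of the two breaking ring bonds and what is left of each. There, 50% into the stretch of the path in which the bonds change, the electronic energy at B3LYP-D3(BJ)/def2-SVP in the gas phase stands at 38.5 kcal/mol above the minimum at the reactant end of the path; C1-C7 is 1.63 Å long (bond order 0.80), C4-O2 is 2.45 Å long (0.18). On the location of the saddle point, the blind forecast that the transition state would be central holds: judged by how far the bond changes have come, the transition state is central. Concerning the sequence of the two breaks, the forecast that C4-O2 would change before C1-C7 along the path holds: along the path C4-O2 changes before C1-C7.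

How high is the climb? The path's own profile yields a barrier of 38.5 kcal/mol in electronic energy above the minimum at the reactant end of the path at B3LYP-D3(BJ)/def2-SVP in the gas phase. Single-point energies on the same geometries give a barrier of 41.4 kcal/mol in electronic energy above the minimum at the reactant end of the path at ωB97M-V/def2-TZVP//B3LYP-D3(BJ)/def2-SVP in the gas phase. The blind forecast of 30.0 kcal/mol for the barrier in electronic energy above the minimum at the reactant end of the path at B3LYP-D3(BJ)/def2-SVP in the gas phase was 8.5 kcal/mol too low.

What remains is the product end, where the separation of the two fragments and the residual bond orders across the former ring can be inspected. At the close, 100% into the stretch of the path in which the bonds change, the electronic energy at B3LYP-D3(BJ)/def2-SVP in the gas phase stands at 14.8 kcal/mol above the minimum at the reactant end of the path; C1-C7 is 2.47 Å long (bond order 0.09), C4-O2 is 3.01 Å long (0.02). With regard to the form of the whole profile, the blind forecast that the path would run in two stages does not hold: the path runs in one stage.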